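`O=c1o[cH:9][cH:6][cH:1][cH:3]1.Cc1ccc([CH:5]=[CH2:2])cc1>>Cc1ccc([C@H:5]2[C@@H:3]3C(=O)O[C@@H:9]([CH:6]=[CH:1]3)[CH2:2]2)cc1`

`O=c1o[cH:9][cH:6][cH:1][cH:3]1.C1CC1[CH:5]=[CH2:2]>>O=C1O[C@@H:9]2[CH:6]=[CH:1][C@H:3]1[C@@H:5](C1CC1)[CH2:2]2`

Each of the two reactions drawn here, read from left to right, is a Diels-Alder reaction of a 2-pyrone with an alkene.

The pyrone stays the same in the 4-methylphenyl member and the cyclopropyl member. It is a six-membered ring of five carbons and one oxygen, a cyclic ester. Its carbonyl carbon stands between the ring oxygen and C3. From C3 the ring runs on through C1, C6 and C9, and C9 is bonded to the ring oxygen. These four carbons are the diene, drawn with double bonds at C3-C1 and C6-C9. The alkene in each member has its double bond at C5-C2: C2 is a bare methylene end, and C5 carries one hydrogen and the group.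

Two bonds form in both members, C3-C5 and C9-C2, and no bond breaks. C3-C1 drops to a single bond, C6-C9 drops to a single bond, C5-C2 drops to a single bond, and C1-C6 rises to a double bond.

The one change is the group on C5, an atom that gains a bond. In the 4-methylphenyl member that group is a benzene ring with a methyl group opposite its link to C5. In the cyclopropyl member it is a three-membered carbon ring joined to C5 through one of its carbons.

Each product is a bridged bicyclic lactone, a six-membered carbocycle spanned by the ester link. In it the carbonyl carbon stands on C3, the ring oxygen on C9, and the group on C5, next to C3 and C2.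

The energies at both levels rest on the geometries optimised at B3LYP-D3(BJ)/def2-SVP; the kind of energy and the medium stay the same throughout: electronic energy, in the gas phase; the zero of both barriers is the separated molecules; gaps of 1.0 kcal/mol or less are left uncalled.

The 4-methylphenyl member comes to a barrier of 13.3 kcal/mol at B3LYP-D3(BJ)/def2-SVP, the cyclopropyl member to one of 16.4 kcal/mol; the 4-methylphenyl member's is the lower by 3.1 kcal/mol.

At ωB97M-V/def2-TZVP the barrier is 18.0 kcal/mol for the 4-methylphenyl member and 20.4 kcal/mol for the cyclopropyl member; the 4-methylphenyl member's is the lower by 2.4 kcal/mol.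

With the change of level the 4-methylphenyl member's barrier moves by +4.7 kcal/mol and the cyclopropyl member's by +4.0 kcal/mol; the cyclopropyl member's barrier less the 4-methylphenyl member's makes a gap of +3.1 kcal/mol before the change and of +2.4 kcal/mol after, a move of 0.7 kcal/mol.

Over 178 counted pairs, made of 125 reactions of this class, the sizes of the moves have these medians: 4.4 kcal/mol for a barrier, 0.5 kcal/mol for a gap; for eight of ten gaps the move is 1.1 kcal/mol or less; of the 128 pairs whose gap is called at B3LYP-D3(BJ)/def2-SVP, the order is kept at ωB97M-V/def2-TZVP by 114, turned round by 1 and too close to call for 13; the count holds this pair too.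

As for a further pair of this class, the gap at B3LYP-D3(BJ)/def2-SVP carries over to ωB97M-V/def2-TZVP as it is, within 1.1 kcal/mol in eight cases of ten; a single barrier is another matter: its median move, 4.4 kcal/mol, is at least twice the gap's, 0.5 kcal/mol; these numbers are on the change of level alone, not on how true either level is.

This pair's gap moves by 0.7 kcal/mol, within the 1.1 kcal/mol that eight of ten keep; the pair's order holds: the 4-methylphenyl member has the lower barrier at B3LYP-D3(BJ)/def2-SVP and at ωB97M-V/def2-TZVP.

How often such an estimate holds was counted on some computed cases of the class; for further cases it may hold less often.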